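For the reaction `O=[N+]([O-])c1ccc([C@@H:6]2[CH:4]=[CH:2][O:1]2)cc1>>O=[N+]([O-])c1ccc(/[CH:6]=[CH:4]/[CH:2]=[O:1])cc1`, which bonds change between the labelled atoms, and how high is the barrier of the step?

A benzene ring sits on C6 of the reactant, and a nitro group, with its formal charges on nitrogen and one oxygen, stands para to that attachment. C6 also carries one hydrogen and is the stereocentre of the reactant. Next to it, C4 carries one hydrogen, and C2 carries one hydrogen and is bonded to O1. The step drawn here, read from left to right, is a four-electron ring opening of a 2H-oxete.

The reactant holds a ring of four members, one oxygen and three carbons, with one double bond inside it. Read round that ring, O1 is joined to C2, C2 to C4 by the double bond, C4 to C6, and C6 back to O1. Reactant and product are isomers, and the benzene ring and the nitro group keep all their bonds as drawn.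

The O1-C6 bond breaks. That is the one bond broken, and no bond joins two atoms that were apart in the reactant. The O1-C2 bond rises to a double bond, the C2-C4 bond drops to a single bond, and the C4-C6 bond rises to a double bond.

The product is an open-chain unsaturated aldehyde: O1 is the carbonyl oxygen on C2, which keeps its hydrogen, and the new C4-C6 double bond has C2 and the benzene ring trans across it. The product has no stereocentre.

Counted from the reactant at its lowest located minimum: electronic energies, gas phase, geometries from B3LYP-D3(BJ)/def2-SVP throughout. 18.6 kcal/mol at B3LYP-D3(BJ)/def2-SVP, 16.4 kcal/mol at B3LYP-D3(BJ)/def2-TZVP: this step's barrier moves by -2.2 kcal/mol between the two. Among the 206 steps of its class computed alike the median move is -1.8 kcal/mol; between -2.4 kcal/mol and -1.3 kcal/mol lie eight of ten: this step lies inside that span. The barrier at B3LYP-D3(BJ)/def2-SVP with the class's median added came within 0.6 kcal/mol of the barrier at B3LYP-D3(BJ)/def2-TZVP in eight of ten or more of these steps: allow for as much on a next step of the class. For this step the sum is 16.8 kcal/mol and the barrier at B3LYP-D3(BJ)/def2-TZVP 16.4 kcal/mol: 0.4 kcal/mol apart, within the allowance.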